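Bonds to make and break, read off `N#C[C:3]1=[C:7](C#N)[C@H:8]2[CH2:1][CH2:5][C@@H:10]1[CH:11]=[C:9]2C1CCC1>>N#C[c:3]1[c:7](C#N)[cH:8][c:9](C2CCC2)[cH:11][cH:10]1.[CH2:1]=[CH2:5]`: C8-C1 and C10-C5 break, and no pair of atoms ends up newly joined. The step drawn here, read from left to right, is a retro-Diels-Alder loss of an alkene from a bicyclooctadiene to an arene.

The reactant `N#C[C:7]1=[C:3](C#N)[C@H:10]2[CH:11]=[C:9](C3CCC3)[C@@H:8]1[CH2:1][CH2:5]2` has two bridgehead carbons, C8 and C10, each carrying one hydrogen and linked by three bridges. One bridge is the double bond C7-C3, with a cyano group on each of its carbons. The second is the double bond C11-C9, where C9 carries a cyclobutyl ring and C11 a hydrogen. The third is a pair of methylene groups, C1 and C5, joined by a single bond. Each of the two bonds that break joins a bridgehead carbon to a methylene carbon. The two bridgeheads have different surroundings: C8 is bonded to C7 and to C9, the carbon with the cyclobutyl ring, while C10 is bonded to C3 and to C11, the carbon with the hydrogen.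

The other side has two molecules. One is ethene, `[CH2:1]=[CH2:5]`, made of C1 and C5: C1-C5 rises to a double bond. The other, `N#C[c:3]1[cH:10][cH:11][c:9](C2CCC2)[cH:8][c:7]1C#N`, is a benzene ring that runs C3, C7, C8, C9, C11, C10. Its cyano groups stand on the neighbouring carbons C3 and C7, its cyclobutyl ring on C9, across the ring from C3, and its hydrogens on C8, C11 and C10. C8-C7, C8-C9, C3-C10 and C10-C11 gain double-bond character, and the drawn double bonds C7-C3 and C11-C9 become ring bonds of the arene.

All energies are electronic energies in the gas phase; both levels are run on one set of geometries, from B3LYP-D3(BJ)/def2-SVP; reaction energies are differences between the separate, relaxed molecules of the two sides. At B3LYP-D3(BJ)/def2-SVP this step's reaction energy is 4.4 kcal/mol; at ωB97M-V/def2-TZVP it is 7.0 kcal/mol, a shift of +2.6 kcal/mol. Over 149 counted steps of this class, the median shift is +3.6 kcal/mol and eight of ten fall between +2.4 kcal/mol and +5.3 kcal/mol; this step, one of those counted, lies inside that span. On a further step of the class, add 3.6 kcal/mol to the value at B3LYP-D3(BJ)/def2-SVP, and the result estimates its reaction energy at ωB97M-V/def2-TZVP; the margin is 1.7 kcal/mol (how far the span above reaches from its median); the margin tells how well the one level can stand in for the other in this class, not how accurate either is. For this step the rule yields 4.4 kcal/mol plus 3.6 kcal/mol, that is 8.0 kcal/mol; at ωB97M-V/def2-TZVP the calculation gives 7.0 kcal/mol, 1.0 kcal/mol away, inside the margin.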